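Take the reaction as drawn, and look at once at which groups sit on the reacting atoms: `Fc1ccc([N:5]=[N+:3]=[N-:6])cc1.CS[C:8]#[C:2]C>>CS[c:8]1[n:5](-c2ccc(F)cc2)[n:3][n:6][c:2]1C`. As drawn, from left to right, this step is a 1,3-dipolar cycloaddition of an azide to an alkyne.

What do you have on the left? One molecule is the azide, a chain of three nitrogens, N5, N3 and N6. N5 is bonded to a benzene ring, and that ring carries a fluorine para to N5. In the drawing N3 holds a formal positive charge and N6 a formal negative charge, and the bond between them is a double bond. The other molecule is the alkyne, with C8 and C2 joined by a triple bond. C8 bears a methylthio group, bonded through its sulfur. C2 bears a methyl group.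

And on the right? You have a single molecule, a triazole: a five-membered ring of three nitrogens and two carbons, drawn with no formal charge anywhere.

Which end meets which? N5-C8 forms, joining the nitrogen that bears the benzene ring to the carbon that bears sulfur. N6-C2 forms, joining the terminal nitrogen to the carbon that bears the methyl group. Those are the two new bonds.

What is gone? The drawing breaks no bond outright. The triple bond of the alkyne stands on the left alone, and on the right those two carbons are neighbours in the ring. N3-N6 is a ring bond on the right as well.

All energies are electronic energies in the gas phase; a reaction energy is the difference between the separate, relaxed molecules of the two sides; only the level of the energy changes: the geometries are those of B3LYP-D3(BJ)/def2-SVP. The reaction energy of this step is -65.7 kcal/mol at M06-2X/def2-TZVP, -70.7 kcal/mol at ωB97M-V/def2-TZVP: a shift of -5.0 kcal/mol. For this class (427 counted steps), the shift has a median of -3.5 kcal/mol, eight of ten from -4.5 kcal/mol to -3.1 kcal/mol; among those counted, this step lies under that span. With a further step of this class in hand, the class's rule gives its reaction energy at ωB97M-V/def2-TZVP as the one at M06-2X/def2-TZVP less 3.5 kcal/mol; the margin is 1.0 kcal/mol (how far the span above reaches from its median); that margin is on the change of level alone. On this step: -65.7 kcal/mol less 3.5 kcal/mol gives -69.2 kcal/mol, where ωB97M-V/def2-TZVP gives -70.7 kcal/mol, 1.5 kcal/mol away, outside the margin.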